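`C/[N:5]=[CH:3]/C.N=[C:8]=[O:2]`

Which bonds have to be made and broken between N5, C8, C3 and O2 in `C/[N:5]=[CH:3]/C.N=[C:8]=[O:2]>>[H]/N=[C:8]1/[O:2][CH:3](C)[N:5]1C`? In this step a carbon-nitrogen bond forms, a carbon-oxygen bond forms, a carbon-nitrogen double bond becomes a single bond and a carbon-oxygen double bond becomes a single bond; the steps of its class, steps that start from two molecules, taken from a public data set and computed anew, all share this pattern of bonds between the same elements. Membership goes by the changing bonds and by which of them share an atom, not by what else the molecules bear; the largest member has 9 non-hydrogen atoms.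

Start with the two molecules. `C/[N:5]=[CH:3]/C` is an imine: C3 carries a methyl group and one hydrogen, N5 carries a methyl group, and C3 and N5 share the double bond. `N=[C:8]=[O:2]` is isocyanic acid, with C8 in the middle: it is double-bonded to O2 on one side and, on the other, to a nitrogen that carries one hydrogen. O2 bears nothing else. N5-C8 forms, joining the imine nitrogen to the central carbon of the isocyanic acid, and C3-O2 forms, joining the imine carbon to the oxygen. C3-N5 drops to a single bond, and C8-O2 drops to a single bond. All four changes belong to the same step. At the saddle point the reacting atoms form a ring of four atoms.

The product `[H]/N=[C:8]1/[O:2][CH:3](C)[N:5]1C` has a new four-membered ring of N5, C8, O2 and C3. Now C3 carries O2, N5, its methyl group and its hydrogen; N5 carries C3, C8 and its methyl group; C8 carries O2, N5 and, outside the ring, the double bond to the nitrogen with its hydrogen.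

Counted from the separated molecules: electronic energies, gas phase, geometries from B3LYP-D3(BJ)/def2-SVP throughout. This step's barrier is 45.4 kcal/mol at B3LYP/def2-SVP and 40.4 kcal/mol at B3LYP-D3(BJ)/def2-SVP: it moves by -5.0 kcal/mol. In its class, 88 steps computed alike, the same change comes to -4.7 kcal/mol in the median and to between -5.9 kcal/mol and -3.9 kcal/mol in eight of ten: this step lies inside that span. For a next step of this class computed alike, add the class's median to its barrier at B3LYP/def2-SVP and allow 1.2 kcal/mol either way for the barrier at B3LYP-D3(BJ)/def2-SVP: in the class itself that held for eight of ten or more of the steps. Taken as it is, this step's barrier at B3LYP/def2-SVP misses the one at B3LYP-D3(BJ)/def2-SVP by 5.0 kcal/mol; once the median is added the distance is 0.3 kcal/mol (the sum: 40.7 kcal/mol): within the allowance. This step is itself among the 88 steps counted.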